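Question: how does the open chain `C/C(N)=C(C)\N=C/O` close to the four-membered ring `CC1=NC(O)C1(C)N`, where on the path does the transition state lie, and how high is the barrier?

Read the structures as drawn. With labels the reactant is `C[C:9](/[N:8]=[CH:7]\O)=[C:1](/C)N`. C1 bears a methyl group and an amino group and is doubly bonded to C9. C9 bears a methyl group and is singly bonded to N8. N8 is doubly bonded to C7, and C7 carries a hydrogen and a hydroxy group. The four atoms C1, C9, N8 and C7 make an open chain with C1 and C7 at its ends. In the product C1-C7 forms as a new bond, so a ring of four atoms closes. C9-C1 drops to a single bond, C9-N8 rises to a double bond, and C7-N8 drops to a single bond. In the ring, C1 has four single bonds to carbon and nitrogen neighbours, and C7 has become a saturated carbon that keeps its hydroxy group.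

What would one expect from the structures alone? The forecaster reasoned that the new bond and the shift of the double bond run through the same four atoms, so that the path should show no plateau between them. The forecaster judged that the small ring and the lost conjugation should make the product costly, and it reasoned that the transition state would therefore look like the product. On the barrier, the forecaster thought that closures to four-membered rings should cost a great deal. It expected the amino group on C1 and the hydroxy group on C7 to ease the climb by a push and pull of electrons, mistaking them for a push-pull pair when both are π donors.

Now follow the path, watching the distance between the two chain ends. Two conventions are needed for this: unless something else is named, an energy here is an electronic energy at B3LYP-D3(BJ)/def2-SVP in the gas phase, and a barrier is counted from the minimum at the reactant end of the path; and bond orders are Wiberg bond orders in the IAO basis. On the way up, the calculation finds that at 27% of the stretch of the path in which the bonds change the electronic energy at B3LYP-D3(BJ)/def2-SVP in the gas phase is 44.6 kcal/mol above the minimum at the reactant end of the path, with C1-C7 at 2.36 Å (bond order 0.20).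

Next to ask is where the top lies. According to the calculation, the transition state lies at 49% of the stretch of the path in which the bonds change. On its position: the blind forecast that the transition state would be late does not hold: judged by how far the bond changes have come, the transition state is central.

The height of that top is what the calculation gives as a 50.4 kcal/mol barrier in electronic energy above the minimum at the reactant end of the path at B3LYP-D3(BJ)/def2-SVP in the gas phase. Single-point energies on the same geometries give a 50.2 kcal/mol barrier in electronic energy above the minimum at the reactant end of the path at ωB97M-V/def2-TZVP//B3LYP-D3(BJ)/def2-SVP in the gas phase. On the height: the blind forecast of 35.0 kcal/mol for the barrier in electronic energy above the minimum at the reactant end of the path at B3LYP-D3(BJ)/def2-SVP in the gas phase came out 15.4 kcal/mol too low.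

Beyond the top, look at the chain ends again near the end of the stretch, where the calculation finds that at 99% of the stretch of the path in which the bonds change the electronic energy at B3LYP-D3(BJ)/def2-SVP in the gas phase is 28.6 kcal/mol above the minimum at the reactant end of the path, with C1-C7 at 1.67 Å (bond order 0.86).

What remains is the course of the bond changes along the way: the blind forecast that the path would run in one stage holds: along the path the bonds change in one stage.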